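A: The forecaster thought at once of the four-membered ring.

B: Which ring? Put the step in front of me.

A: Here it is: `CO[C:3]1=[C:8](OC)[C@@H:4](O[Si](C)(C)C)[C:1]1=O>>CO[C:3](/[C:8](OC)=[CH:4]/O[Si](C)(C)C)=[C:1]=O`. As drawn, from left to right, this step is an electrocyclic ring opening of a cyclobutenone to a vinylketene.

B: Read the drawing for me, atom by atom.

A: The ring holds four carbons: C1, C3, C8 and C4. C1 carries the carbonyl oxygen. C3 and C8 each carry a methoxy group and share the ring double bond. C4 carries one hydrogen and the silyloxy group.

B: And what has to change?

A: One bond breaks, C1-C4, and no new bond forms between separate atoms. C3-C8 drops to a single bond. C8-C4 rises to a double bond, and C1-C3 rises to a double bond as well. C1 ends as the ketene carbon on C3, and C4 ends as the terminal carbon with the silyloxy group.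

B: What did the forecaster make of the substituents?

A: The forecaster reasoned that the silyloxy group on C4 would ease the opening as a strong donor. It reasoned that both methoxy groups would lower the energy of the open form. The forecaster argued that a transition state partly like that open form should gain from this as well. A barrier below that of the bare ring was expected.

B: And the geometry at the top of the climb?

A: The forecaster pictured C1-C4 stretched beyond an ordinary single bond and still joined. It expected the new pi bonds to be only partly formed at that point.

B: How far along the whole event did it put that point?

A: The forecaster judged that the electronic reorganisation would be balanced between the two ends, and it concluded that the transition state would be central.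

B: Then on to the calculation. What does the path look like?

A: The path has a single stage, and the saddle point on it carries a single imaginary frequency of 269i cm-1.

B: What about the length of the bond that breaks?

A: The optimised structures have C1-C4 measuring 1.58 Å at the reactant end of the path and C1-C4 measuring 2.21 Å at the transition state. The forecast of 2.10 Å for C1-C4 was 0.11 Å too short, which counts as a hit.

B: Now the energies. What is the convention?

A: What follows is electronic energy at ωB97M-V/def2-TZVP on geometries from B3LYP-D3(BJ)/def2-SVP in the gas phase wherever nothing else is named, with each barrier counted from the reactant at its lowest located minimum.

B: Does a surrounding medium move the barrier?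

A: Take a polar medium first: going from the gas phase to the SMD (solvation model based on density) continuum model of acetonitrile at B3LYP-D3(BJ)/def2-SVP, in electronic energy, moves the barrier, counted from the reactant at its lowest located minimum, by 0.7 kcal/mol, which counts as about the same. For a nonpolar one, going from the gas phase to the SMD (solvation model based on density) continuum model of toluene at B3LYP-D3(BJ)/def2-SVP, in electronic energy, moves the barrier, counted from the reactant at its lowest located minimum, by 0.8 kcal/mol, which counts as about the same.

B: And how high is the barrier across the functionals?

A: Keeping the structures of the saddle point and of the minima on both sides as B3LYP-D3(BJ)/def2-SVP gave them, the barrier in electronic energy above the reactant at its lowest located minimum in the gas phase is 23.6 kcal/mol at B3LYP-D3(BJ)/def2-SVP, 27.3 kcal/mol at PBE0-D3(BJ)/def2-SVP, 26.7 kcal/mol at PBE0-D3(BJ)/def2-TZVP, 28.7 kcal/mol at ωB97X-D/def2-TZVP and 28.4 kcal/mol at ωB97M-V/def2-TZVP. The blind forecast of 25.0 kcal/mol for the barrier in electronic energy above the reactant at its lowest located minimum at ωB97M-V/def2-TZVP//B3LYP-D3(BJ)/def2-SVP in the gas phase was 3.4 kcal/mol too low.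

B: How do the two ends of the step compare?

A: Between the reactant and the open product the calculation places a reaction energy in electronic energy between the separate, relaxed molecules of the two sides at ωB97M-V/def2-TZVP//B3LYP-D3(BJ)/def2-SVP in the gas phase that comes to 18.5 kcal/mol.

B: Last question: how far have the bonds come at the saddle point?

A: The charges are IAO charges and the bond orders are of Wiberg's kind, in the IAO basis, at B3LYP-D3(BJ)/def2-SVP. The bond that breaks comes with a C1-C4 bond order of 0.33 at the transition state. The other three stand at a C1-C3 bond order of 1.36, a C8-C4 bond order of 1.29 and a C3-C8 bond order of 1.22. C1-C4 has covered 66% of the way to its product bond order. The blind forecast that the transition state would be central does not hold: this is a late transition state.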